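Start with what the forecaster could see, and what it could not. It had the two drawn molecules, the list of bonds that change, and the question asked of it; no computed energy or length reached it. You have the same drawings in front of you now: partner A is `[H]/[N:6]=[O+:9]/[CH2-:4]`, which bears C4, N6 and O9, and partner B is `C[CH:7]=O`, which bears H7 and C7. Read the changes off them. C4-C7 forms, N6-H7 forms, and C7-H7 breaks, and the product is `CC(=O)CON`.

How did the forecaster get from there to a barrier? The forecaster reasoned that the negatively charged C4 would add readily to C7, which carries only a methyl group. It thought that N6 should accept the hydrogen well. The forecaster judged that partner A should start high in energy, and that this would help a barrier counted from separated molecules. Against that, it expected a cost for moving a hydrogen off carbon through a tight cyclic arrangement. Weighing both sides, the forecaster expected a barrier of middling height.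

And the geometry? The forecaster pictured the new carbon-carbon contact as stretched beyond its final length yet clearly engaged. It expected the hydrogen to lie roughly midway between C7 and N6, and it thought that the hydrogen would lean toward nitrogen. From one bond partly made and a shared hydrogen, the forecaster concluded that the transition state would be central.

Now to the calculation, beginning with the geometry. What does the carbon-carbon contact look like at the saddle point? The optimised structure has C4-C7 at 2.17 Å at the transition state, on its way to C4-C7 at 1.53 Å at the product end of the path. The blind forecast of 2.05 Å for C4-C7 at the transition state was 0.12 Å too short, which counts as a hit. Turn to the hydrogen. You find N6-H7 at 1.53 Å, while the bond it is leaving shows C7-H7 at 1.24 Å, against C7-H7 at 1.12 Å at the reactant end of the path. On the nitrogen side, the blind forecast of 1.35 Å for N6-H7 at the transition state was 0.18 Å too short.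

How high is the climb? A convention is needed here: barriers are counted from the separated molecules; unless something else is named they are given in electronic energy, in the gas phase, at ωB97M-V/def2-TZVP//B3LYP-D3(BJ)/def2-SVP. At the level of the geometry itself you get a barrier in electronic energy above the separated molecules at B3LYP-D3(BJ)/def2-SVP in the gas phase that comes to 5.6 kcal/mol. That number can be taken apart into what each molecule pays and what they get back. In the computed split, the electronic distortion energy of partner A at B3LYP-D3(BJ)/def2-SVP in the gas phase, 12.7 kcal/mol, is larger than that of partner B, 9.2 kcal/mol. Set beside these costs is an electronic interaction energy of -16.2 kcal/mol between the two distorted partners at the transition state at B3LYP-D3(BJ)/def2-SVP in the gas phase. With the energy refined, the calculation finds a barrier in electronic energy above the separated molecules at ωB97M-V/def2-TZVP//B3LYP-D3(BJ)/def2-SVP in the gas phase that comes to 9.1 kcal/mol. As to the height, the blind forecast of 18.0 kcal/mol for the barrier in electronic energy above the separated molecules at ωB97M-V/def2-TZVP//B3LYP-D3(BJ)/def2-SVP in the gas phase was 8.9 kcal/mol too high.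

One question is left: how far have the bonds come at the saddle point? You need to know what is being counted: bond orders are Wiberg bond orders in the IAO basis and charges are IAO charges, at B3LYP-D3(BJ)/def2-SVP. For the carbon-carbon bond, C4-C7 has made 34% of its change in bond order at the transition state. For the two bonds to hydrogen, N6-H7 has made 31% of its change in bond order, and C7-H7 has made 31% of its change in bond order. Across the set, on average the three forming and breaking bonds stand at 32% of their change in bond order. Where does that place the saddle point along the path? The blind forecast that the transition state would be central does not hold: this is an early transition state.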